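A: Which bonds change in this step? `[Pd+:6]<-1([CH2:1][CH2:4]c2c(cc3cc(ccc3n2)C)/C=C/C(c2ccccn2)=O)<-[P:3](CC[P:5]1(C(C)C)C(C)C)(C(C)C)C(C)C>>[PdH+:6]<-1<-2(<-[CH2:1]=[CH:4]1c1c(/C=C/C(=O)c3ncccc3)cc3c(ccc(C)c3)n1)<-[P:5](CC[P:3]2(C(C)C)C(C)C)(C(C)C)C(C)C`

B: As drawn, Pd6-H4 forms, and C4-H4 breaks; C4 joins Pd6 as part of the bound alkene.

A: What kind of step is it?

B: The step is the loss of a beta hydrogen from a cationic palladium alkyl to the metal.

A: What sits on the metal?

B: In the starting complex Pd6 holds bis(diisopropylphosphino)ethane. The metal also holds the methylene C1, and C4 carries a quinoline ring with a methyl group on its benzo ring and an enone chain ending in a pyridyl ketone. At the start H4 and C4 are held by Pd6 in an agostic contact, which the drawing omits.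

A: How do the groups stand around Pd6?

B: At the start C1 stands across Pd6 from P5, at the end the former H4 from P3; forms with the ligands rearranged were not computed. The whole is a singly charged cation, treated without a counterion.

A: Where do the numbers come from?

B: The neural network potential OrbMol v2 supplied the energies and geometries.

A: And what did the forecaster make of it?

B: The forecaster saw the drawing, the type of step and a note on the start, and no number. It reasoned that the agostic contact had prepaid much of the bond-breaking work, leaving only a small motion as H4 slid onto Pd6 and C1 and C4 rotated toward a side-on alkene, and it took the barrier to be small. It judged that the chelating diphosphine, a strong donor with a tight bite, made the metal rich enough in electrons to back-donate into the breaking bond, yet the hydride ended up opposite phosphorus, an unfavourable pairing of strong donors that kept the product uphill, with the isopropyl groups adding some crowding around the alkene. It counted the quinoline ring on C4 as a help, since it made the new alkene a styrene-like unit and its electron-poor ring improved back-bonding, lowering both product and saddle point against a simple alkyl. It set aside the remote enone and pyridyl ketone as spectators. It concluded that the step ran slightly uphill, with a late saddle point near the product and a shallow way back, Pd6-H4 almost a full hydride bond and C4-H4 well stretched.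

A: What happened to the breaking bond?

B: C4-H4 passes from 1.20 Å at the outset to 1.66 Å at the top. The guess of 1.52 Å for C4-H4 in the transition state came out 0.14 Å too short.

A: And the forming one?

B: Pd6-H4 is 1.59 Å at the top and 1.57 Å at the finish. On Pd6-H4 at the transition state the forecaster said 1.60 Å, which is 0.01 Å too long.

A: What about the carbons on the metal?

B: Pd6-C4 runs from 2.29 Å at the outset to 2.24 Å at the top. Pd6-C1 measures 2.15 Å at the top, against 2.04 Å at the outset and 2.33 Å at the finish. C1-C4 moves from 1.49 Å through 1.41 Å at the top to 1.36 Å.

A: And the phosphorus atoms?

B: At the outset Pd6-P3 is 2.25 Å, at the top 2.32 Å, at the finish 2.39 Å. At the top Pd6-P5 stands at 2.29 Å; it is 2.34 Å at the outset and 2.25 Å at the finish.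

A: How were the energies obtained?

B: OrbMol v2 approximates ωB97M-V/def2-TZVPD, and a small network trained at this level on similar steps corrected the electronic energies.

A: What do they leave out?

B: The electronic energies hold no zero-point energy, while a hydrogen moves in this step.

A: What is the reference, and what is the barrier?

B: Gas-phase electronic energy is meant, measured from the starting form. The computation returns a barrier of 3.3 kcal/mol. A single initial conformer stands behind the barrier.

A: How did the forecast do on that?

B: On the barrier the forecaster named 6.5 kcal/mol, which is 3.2 kcal/mol too high.

A: And the overall energy of the step?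

B: Counted from the start, the final form is 2.4 kcal/mol lower. For the end minus the start the forecast was 4.5 kcal/mol, 6.9 kcal/mol too high.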